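A: The step as drawn is `C[Si](C)(C)[C:4](/[CH:8]=[N:7]/C)=[N+:5]=[N-:6]>>C[Si](C)(C)[c:4]1[cH:8][n:7](C)[n:6][n:5]1`.

B: Which groups sit on the reacting atoms?

A: C4 carries the trimethylsilyl group and, through N5, the terminal nitrogen N6. Next to it stands C8, which bears one hydrogen and is double-bonded to N7. N7 bears a methyl group.

B: And what has to change?

A: N7-N6 forms. C8-C4 gains double-bond character. The trimethylsilyl group stays on C4 and the methyl group stays on N7. The product holds a five-membered ring with three nitrogens and two carbons.

A: The step drawn here, read from left to right, is a ring closure of an alpha-diazoimine to a 1,2,3-triazole.

B: Then the open questions. How high is the barrier of this one saddle point, and what becomes of that number when the kind of energy, the level and the medium are varied?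

A: We need a convention before any number. Energies are given in electronic energy at ωB97M-V/def2-TZVP//B3LYP-D3(BJ)/def2-SVP in the gas phase, unless something else is named, and a barrier is counted from the reactant at its lowest located minimum. On that footing the calculation finds a barrier in electronic energy above the reactant at its lowest located minimum at ωB97M-V/def2-TZVP//B3LYP-D3(BJ)/def2-SVP in the gas phase that comes to 13.3 kcal/mol.

B: What comes with zero-point energy?

A: Next comes a barrier in electronic energy with zero-point energy above the reactant at its lowest located minimum at ωB97M-V/def2-TZVP//B3LYP-D3(BJ)/def2-SVP in the gas phase that comes to 12.9 kcal/mol.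

B: Enthalpy?

A: The same saddle point has a barrier in enthalpy above the reactant at its lowest located minimum at ωB97M-V/def2-TZVP//B3LYP-D3(BJ)/def2-SVP in the gas phase that comes to 12.5 kcal/mol.

B: And free energy?

A: Here the step shows a barrier in free energy (harmonic, 1 atm) above the reactant at its lowest located minimum at ωB97M-V/def2-TZVP//B3LYP-D3(BJ)/def2-SVP in the gas phase that comes to 12.7 kcal/mol. The other standard state brings a barrier in free energy (harmonic, 1 M) above the reactant at its lowest located minimum at ωB97M-V/def2-TZVP//B3LYP-D3(BJ)/def2-SVP in the gas phase that comes to 12.7 kcal/mol.

B: What is the treatment of low modes after Grimme?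

A: Each vibration's entropy lies between that of a harmonic oscillator and that of a free rotor, and the softer the vibration, the closer to the rotor, while zero-point energy and enthalpy stay harmonic. That treatment gives a barrier in free energy (low modes after Grimme, 1 atm) above the reactant at its lowest located minimum at ωB97M-V/def2-TZVP//B3LYP-D3(BJ)/def2-SVP in the gas phase that comes to 13.1 kcal/mol. With the other standard state the step has a barrier in free energy (low modes after Grimme, 1 M) above the reactant at its lowest located minimum at ωB97M-V/def2-TZVP//B3LYP-D3(BJ)/def2-SVP in the gas phase that comes to 13.1 kcal/mol.

B: What do other levels make of the same geometries?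

A: Keeping the structures of the saddle point and of the minima on both sides as B3LYP-D3(BJ)/def2-SVP gave them, the barrier in electronic energy above the reactant at its lowest located minimum in the gas phase is 13.5 kcal/mol at B3LYP-D3(BJ)/def2-SVP, 16.5 kcal/mol at M06-2X/def2-TZVP, 13.3 kcal/mol at ωB97X-D/6-311+G(d,p) and 13.3 kcal/mol at ωB97M-V/def2-TZVP.

B: And each of them against the level of the geometry?

A: Going from B3LYP-D3(BJ)/def2-SVP to M06-2X/def2-TZVP//B3LYP-D3(BJ)/def2-SVP, in electronic energy in the gas phase, raises the barrier, counted from the reactant at its lowest located minimum, by 3.0 kcal/mol. Then the other one: going from B3LYP-D3(BJ)/def2-SVP to ωB97X-D/6-311+G(d,p)//B3LYP-D3(BJ)/def2-SVP, in electronic energy in the gas phase, moves the barrier, counted from the reactant at its lowest located minimum, by 0.3 kcal/mol, which counts as about the same.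

B: What happens once a continuum surrounds the molecule?

A: Going from the gas phase to a conductor-like polarizable continuum model of acetonitrile at B3LYP-D3(BJ)/def2-SVP, in electronic energy, moves the barrier, counted from the reactant at its lowest located minimum, by 0.3 kcal/mol, which counts as about the same.

B: The other model of that medium?

A: Going from the gas phase to the SMD (solvation model based on density) continuum model of acetonitrile at B3LYP-D3(BJ)/def2-SVP, in electronic energy, moves the barrier, counted from the reactant at its lowest located minimum, by 0.7 kcal/mol, which counts as about the same.

B: And the second medium?

A: Going from the gas phase to a conductor-like polarizable continuum model of toluene at B3LYP-D3(BJ)/def2-SVP, in electronic energy, moves the barrier, counted from the reactant at its lowest located minimum, by 0.1 kcal/mol, which counts as about the same.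

B: Its other model?

A: Going from the gas phase to the SMD (solvation model based on density) continuum model of toluene at B3LYP-D3(BJ)/def2-SVP, in electronic energy, moves the barrier, counted from the reactant at its lowest located minimum, by 0.5 kcal/mol, which counts as about the same.

B: Where does the step lead?

A: The step has a reaction energy of -22.7 kcal/mol in electronic energy between the minima at the two ends of the path at ωB97M-V/def2-TZVP//B3LYP-D3(BJ)/def2-SVP in the gas phase. It also shows a reaction energy of -18.4 kcal/mol in electronic energy between the minima at the two ends of the path at B3LYP-D3(BJ)/def2-SVP in the gas phase.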